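Good morning, everyone. Start with me at the reactant end of the path, where every bond still stands as drawn. Here is the reaction you have to read: `C[Si](C)(C)[C:4]1=[CH:7][CH:1]=[CH:6][S:3][C:8]1(C)C>>C[Si](C)(C)[C:4](=[C:8](C)C)/[CH:7]=[CH:1]\[CH:6]=[S:3]`. The step drawn here, read from left to right, is a six-electron ring opening of a 2H-thiopyran, in which the bond from sulfur to the saturated ring carbon breaks, to an open-chain thiocarbonyl compound with a cis middle double bond.

Take the left side and walk round the ring with your pencil. You meet six ring atoms: S3, C6, C1, C7, C4 and C8. C8 carries two methyl groups and is bonded to S3. C4 carries the trimethylsilyl group. C6, C1 and C7 each carry one hydrogen. The ring holds two double bonds as drawn, C4-C7 and C1-C6.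

Now turn to the right side and write the same labels along the chain. It runs from C8 through C4, C7, C1 and C6 to S3. The link between S3 and C8 is gone: S3-C8 breaks, and it is the one bond in the drawing that breaks. No new bond forms between atoms that were apart. The double bonds, though, have each moved along by one position. C8-C4 rises to a double bond, C7-C1 rises to a double bond, and S3-C6 rises to a double bond. C4-C7 drops to a single bond, and C1-C6 drops to a single bond. The trimethylsilyl group stays on C4, and the methyl groups stay on C8. S3 stands at the end of the chain, double-bonded to C6. C7-C1 is the middle double bond of the chain, cis as drawn.

Here are the conventions for everything that comes next. The level is B3LYP-D3(BJ)/def2-SVP in the gas phase and the energies are given in electronic energy, unless something else is named; a barrier is counted from the minimum at the reactant end of the path. Bond orders are Wiberg bond orders in the IAO basis and charges are IAO charges. The path runs in two stages through a single transition state, with no minimum between them.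

Put your eye on S3-C8 now. The point at 1% of the stretch of the path in which the bonds change has an electronic energy at B3LYP-D3(BJ)/def2-SVP in the gas phase of 6.5 kcal/mol above the minimum at the reactant end of the path, with 1.98 Å for S3-C8 (bond order 0.89).

Next, a question for you: where does the transition state lie? The transition state lies at 63% of the stretch of the path in which the bonds change. And how far has S3-C8 travelled in bond order at that saddle point? At the transition state the breaking bond stands at 76% of its change in bond order; under 40% counts as early and over 60% as late, so it is late; the per cent of the stretch measures something else, the place on the way. How high is the climb to it? The calculation gives a barrier of 22.5 kcal/mol at B3LYP-D3(BJ)/def2-SVP in the gas phase, in electronic energy, above the minimum at the reactant end of the path. Beside it stands a barrier of 30.3 kcal/mol at ωB97M-V/def2-TZVP//B3LYP-D3(BJ)/def2-SVP in the gas phase, in electronic energy, above the minimum at the reactant end of the path.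

Now look once more at S3-C8. The point at 63% of the stretch of the path in which the bonds change has an electronic energy at B3LYP-D3(BJ)/def2-SVP in the gas phase of 22.5 kcal/mol above the minimum at the reactant end of the path, with 2.69 Å for S3-C8 (bond order 0.24). From the point at 63% of that stretch the energy has 3.6 kcal/mol yet to fall to the minimum at the product end of the path. The step as a whole carries an 18.9 kcal/mol reaction energy at B3LYP-D3(BJ)/def2-SVP in the gas phase, in electronic energy, between the minima at the two ends of the path.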